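Notes to self on one step: `C(NC(C(/[CH:2]=[CH:7]/c1ccccc1)=O)=O)c1ncccc1.[CH:5]1[CH:9]=[CH:4]C[CH:1]=1.c1(cc(C(F)(F)F)cc(c1)NC(=S)Nc1cc(cc(C(F)(F)F)c1)C(F)(F)F)C(F)(F)F>>c1cnc(CNC(C([C@@H:2]2[C@@H:1]3C[C@@H:4]([CH:9]=[CH:5]3)[C@H:7]2c2ccccc2)=O)=O)cc1.c1c(cc(C(F)(F)F)cc1NC(Nc1cc(C(F)(F)F)cc(C(F)(F)F)c1)=S)C(F)(F)F`.

First thing on seeing these structures: the forecaster thought the cyclopentadiene would add across C2-C7, with the diaryl thiourea as a spectator. The forecaster was given the drawings, the bonds that change, the method and the questions, but no number. The forecaster reasoned that the thiourea would bind to the dicarbonyl unit and draw further electron density out of the alkene. The polarization of that alkene should then decide which new bond is the more advanced. The forecaster argued that C7 would be the conjugate-acceptor position, so C4 should attack it in a Michael-like fashion. Charge should then flow into the ketone and amide carbonyl groups (the forecaster was mistaken about the amide, as resonance carries this charge only into the ketone), and the thiourea should stabilize it. That should make C7-C4 the more advanced bond and leave C2-C1 clearly less formed. The forecaster judged that the phenyl group on C7 would push back. Its conjugation with the alkene would be partly lost, and C7-C4 should not get very short. The acceptor pull should still dominate, particularly with the thiourea attached. The forecaster expected a clear gap between the two lengths and named a value for each.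

On the barrier, the forecaster assumed that the partners would sit stacked together in the reference minimum. Cyclopentadiene should be a very reactive diene, and the two carbonyl groups and the thiourea should lower the barrier. The disubstituted alkene and the lost styryl conjugation should raise it. The forecaster weighed these and named one value.

Back to the drawing: C7-C4 and C2-C1 form, C7 carries the phenyl group, and C2 carries the ketone.

This is a Diels-Alder reaction of an unsaturated carbonyl compound with a thiourea beside it.

The neural network potential OrbMol v2 supplied coordinates and energies. The potential mimics ωB97M-V with def2-TZVPD. A small network taught on like steps at the potential's target DFT level corrected both geometries and energies.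

Energies are gas-phase electronic energy, measured from the reactant-side minimum; in that minimum the molecules lie together as a single complex.

Now the picture at the transition state. The calculation yields a C7-C4 length of 2.03 Å at the transition state; the guess of 2.10 Å for C7-C4 is 0.07 Å longer than the calculated value. For the other forming bond, the computed structure shows C2-C1 measuring 2.50 Å in the transition state. The forecast of 2.55 Å for C2-C1 is 0.05 Å longer than the calculated value. Side by side, C2-C1 in the transition state, 2.50 Å, is longer than C7-C4, 2.03 Å. In the product the two new bonds come to a C7-C4 distance of 1.56 Å at the product end of the path and a C2-C1 distance of 1.58 Å at the end of the path.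

Next, how far each bond has changed. GFN2-xTB gave the bond orders, of Wiberg's kind. The forming bonds stand at a bond order of 0.41 for C7-C4 in the transition state and a bond order of 0.16 for C2-C1. The alkene bond of the substrate has a bond order of 1.36 for C2-C7. The ring bonds of the diene have a bond order of 1.39 for C4-C9, a bond order of 1.38 for C9-C5 and a bond order of 1.53 for C5-C1.

Then the energies. For the whole step there is an energy of reaction of -19.0 kcal/mol between the path's two minima, with the products together as one complex. This step has an activation barrier of 17.2 kcal/mol. The blind forecast of 14.0 kcal/mol for the barrier lies 3.2 kcal/mol under the calculated value. Only one starting arrangement and conformer of the partners was followed. Not drawn is a hydrogen bond at the saddle point and at the end, from a hydrogen on nitrogen of the diaryl thiourea to a carbonyl oxygen (two bonds from C2). The carbonyl group on the alkene lies away from the diene (exo), and the other approach is not told here.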